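`C[C@@H:9](C1OCCO1)[C:4](=O)[CH:3]=[N+:5]=[N-:6]>>C[C@@H:9](C1OCCO1)[CH:3]=[C:4]=O.[N:5]#[N:6]`

`C[C@@H:9](C1CCCC1)[C:4](=O)[CH:3]=[N+:5]=[N-:6]>>C[C@@H:9](C1CCCC1)[CH:3]=[C:4]=O.[N:5]#[N:6]`

The two reactions shown share their class: either one, taken from left to right as drawn, is a Wolff rearrangement.

Single change between the two structures: the group on C9, which is 1,3-dioxolan-2-yl in one reaction and cyclopentyl in the other. The 1,3-dioxolan-2-yl member has a five-membered ring of three carbons and two oxygens, with both oxygens bound to the carbon of attachment; the cyclopentyl member has a five-membered ring of carbons alone.

Left-hand side of each member: one molecule, a diazo ketone. C4 is the carbonyl carbon, bound to C9 and to C3. C3 carries one hydrogen and the diazo unit, with the positive charge drawn on N5 and the negative charge on N6.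

Right-hand side of each member: two molecules. One is a ketene, with C3 doubly bound to C4, C4 doubly bound to oxygen, and C3 bound to C9. The other is dinitrogen, N5 and N6.

Same bond changes in both members: C9-C3 is new on the right-hand side, while C9-C4 and C3-N5 are gone. C4-C3 rises to a double bond, and N5-N6, drawn double on the left-hand side, is triple on the right-hand side.

The changed group sits directly on C9, an atom whose bonds change, on both sides. The neighbouring reacting carbon on C9 is C4 on the left-hand side and C3 on the right-hand side.

Both reaction energies are defined alike: the difference between the separate, relaxed molecules of the two sides, with the left-hand side subtracted; only the level changes; the reaction energies stay electronic and in the gas phase; lower means more negative or less positive, and a lower member is named only where the two differ by more than 1.0 kcal/mol; the same structures, those optimised at B3LYP-D3(BJ)/def2-SVP, are used at both levels.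

At B3LYP-D3(BJ)/def2-SVP, -23.1 kcal/mol is computed as the reaction energy of the 1,3-dioxolan-2-yl member, -21.4 kcal/mol as that of the cyclopentyl member; the 1,3-dioxolan-2-yl member's reaction energy is the lower of the two, by 1.7 kcal/mol.

The 1,3-dioxolan-2-yl member's reaction energy at ωB97M-V/def2-TZVP amounts to -35.0 kcal/mol, the cyclopentyl member's to -32.4 kcal/mol; the difference comes to 2.6 kcal/mol, and the lower value belongs to the 1,3-dioxolan-2-yl member.

Subtracting the 1,3-dioxolan-2-yl member's reaction energy from the cyclopentyl member's gives the energy of a formal exchange: the cyclopentyl member's reaction forwards, the 1,3-dioxolan-2-yl member's backwards.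

The step from B3LYP-D3(BJ)/def2-SVP to ωB97M-V/def2-TZVP changes the reaction energy of the 1,3-dioxolan-2-yl member by -11.9 kcal/mol and that of the cyclopentyl member by -11.0 kcal/mol; the difference was +1.7 kcal/mol and becomes +2.6 kcal/mol: a change of 0.9 kcal/mol.

For this class the count runs over 135 pairs, which draw on 108 reactions: signs aside, the median is 11.5 kcal/mol for a reaction energy's shift and 0.3 kcal/mol for a difference's change, and 0.9 kcal/mol bounds the change in eight pairs out of ten; of 63 pairs with a lower member at B3LYP-D3(BJ)/def2-SVP, that member is still the lower at ωB97M-V/def2-TZVP in 55, the other one in none, and the call is too close in 8; the pairs counted for the class include this pair.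

For a pair of the class that was not counted, take the difference at ωB97M-V/def2-TZVP to be its value at B3LYP-D3(BJ)/def2-SVP: within 0.9 kcal/mol of that value eight times out of ten; of the 63 ranked pairs the ranking survives in 55; single reaction energies are shifted at least twice as much, 11.5 kcal/mol against 0.3 kcal/mol in the median; whether either level is right in itself, these counts do not say.

Held against that rule, this pair's difference changes by 0.9 kcal/mol, within the rule's 0.9 kcal/mol; the 1,3-dioxolan-2-yl member stays the lower member, at B3LYP-D3(BJ)/def2-SVP and at ωB97M-V/def2-TZVP.

How often such an estimate holds was counted on some computed cases of the class; for further cases it may hold less often.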